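`[H]/N=[C:1](\[NH2:8])[N:3](C)[C:2](=C)C`

Three nitrogens sit on C1, and a methyl group and an isopropenyl group sit on N3, in `[H]/N=[C:1](\[NH2:8])[N:3](C)[C:2](=C)C>>C[N:3]=[C:1]=N.C=[C:2](C)[NH2:8]`. A class here gathers steps in which the same bonds change; in this step a carbon-nitrogen bond forms, two carbon-nitrogen bonds break and a carbon-nitrogen single bond becomes a double bond; its fellow members are steps that start from one molecule, from a public data set, recomputed here. The class takes in which changing bonds share an atom and leaves out all else in a structure; in size the members go up to 10 non-hydrogen atoms.

C1 is the central carbon of a guanidine. Of its three nitrogens, one is an imine nitrogen with one hydrogen, double-bonded to C1; N8 is an amino group with two hydrogens; N3 carries no hydrogen. C2, the inner carbon of the isopropenyl group, holds a methyl group and is double-bonded to a terminal methylene carbon. One molecule goes in and two come out. The C1-N8 bond breaks and the C2-N8 bond forms. The N3-C2 bond breaks, and N3-C1 rises to a double bond. At the saddle point C1, N3, C2 and N8 are the four atoms of a ring. The new molecules are a carbodiimide, `C[N:3]=[C:1]=N`, in which C1 now has double bonds to both of its nitrogens, and an enamine, `C=[C:2](C)[NH2:8]`, in which C2 now bears the amino group N8 in place of N3.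

On geometries from B3LYP-D3(BJ)/def2-SVP throughout: electronic energies in the gas phase, with barriers from the minimum at the reactant end of the path. At M06-2X/def2-TZVP this step's barrier is 71.1 kcal/mol, at ωB97M-V/def2-TZVP 69.8 kcal/mol: a move by -1.3 kcal/mol. In its class, 162 steps computed alike, the same change comes to -1.2 kcal/mol in the median and to between -1.9 kcal/mol and -0.5 kcal/mol in eight of ten: this step lies inside that span. Take the barrier at M06-2X/def2-TZVP of a next step computed alike and add the median of its class; the barrier at ωB97M-V/def2-TZVP should lie within 0.7 kcal/mol of that: eight of ten or more of the counted steps lay inside. With nothing added this step's barriers at M06-2X/def2-TZVP and at ωB97M-V/def2-TZVP lie 1.3 kcal/mol apart; with the median added the sum reads 69.9 kcal/mol and misses by 0.1 kcal/mol: within the allowance. The 162 steps counted include this step.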